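Groups at the reacting atoms, read straight off the drawing of `[H]/N=[C:9](/N)[N:8](N)/[C:4](N)=[N:6]/C>>[H]/N=[C:9](/N)[N:6](C)/[C:4](N)=[N:8]/N`: an amino group on N8, a second one on C4, a methyl group on N6, and on C9 an amino group plus an imine nitrogen carrying one hydrogen.

A carbon-nitrogen bond forms, a carbon-nitrogen bond breaks, a carbon-nitrogen single bond becomes a double bond and a carbon-nitrogen double bond becomes a single bond: this step and the other members of its class, steps that start from one molecule, taken from two public data sets and computed anew, share this pattern of bonds. For the class it counts which bonds change and which of them share an atom, nothing else in the molecule; no member has more than 9 non-hydrogen atoms.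

What I'm looking at: a neutral open chain in which C9 and C4 each carry three nitrogens and N8 is the nitrogen they share, with the double bond of C4 going out to N6. N8-C9 breaks and C9-N6 forms, which hands C9 from one nitrogen of C4 to the other. At C4 the two carbon-nitrogen bonds trade roles: C4-N6 drops to a single bond and N8-C4 rises to a double bond. At the saddle point C9, N8, C4 and N6 make up a ring of four atoms. The product, a neutral isomer of the reactant, has N6 as the shared nitrogen, bonded to C9, C4 and the methyl group, and N8 as the end of the chain, double-bonded to C4 and bearing the amino group.

Geometries from B3LYP-D3(BJ)/def2-SVP; on them electronic energies in the gas phase, barriers from the minimum at the reactant end of the path. This step's barrier reads 49.6 kcal/mol at B3LYP-D3(BJ)/def2-SVP and 47.8 kcal/mol at ωB97M-V/def2-TZVP, a move by -1.8 kcal/mol. Over 83 steps of the class, computed alike, that change has a median of -0.6 kcal/mol; its middle eight tenths run from -2.2 kcal/mol to +4.5 kcal/mol: this step lies inside that span. The class's median move, -0.6 kcal/mol, is smaller than the allowance, so it is the allowance that counts; what carries over to a next step computed alike is the barrier at B3LYP-D3(BJ)/def2-SVP plus the class's median, with an allowance of 5.1 kcal/mol, as an estimate of the barrier at ωB97M-V/def2-TZVP: eight of ten or more of the counted steps lay inside. Left as it stands, this step's 49.6 kcal/mol at B3LYP-D3(BJ)/def2-SVP lies 1.8 kcal/mol from its barrier at ωB97M-V/def2-TZVP; the sum with the median, 49.0 kcal/mol, is 1.2 kcal/mol off, within the allowance. The 83 steps counted include this step.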